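Which bonds have to be made and broken in `c1cc(ccc1C(=O)O)N1C(=O)[C@@H](CCC(N(C[CH:7]=[CH2:9])c2[c:3]c(C)c(cc2[N+]([O-])=O)C)=O)C(C)=N1>>c1c(ccc(c1)C(=O)O)N1C([C@@H](CCC(N2c3[c:3]([C@@H:7](C2)[CH2:9])c(c(cc3[N+](=O)[O-])C)C)=O)C(=N1)C)=O`? C7-C3 forms, and the drawing marks no bond that breaks. C9-C7 turns into a single bond: in the reactant it is the double bond of the allyl group, and in the product it joins C7 to a methylene end, C9, which carries the unpaired electron.

As drawn, the step is a five-membered ring closure by an aryl radical on an allyl group.

Which groups sit on or next to the reacting atoms? In the reactant, C3 is the benzene ring carbon with the unpaired electron. One of its ring neighbours carries a methyl group and the other carries the amide nitrogen. That nitrogen also holds the methylene carbon of the allyl group, which is bonded to C7. The ring carbon bearing the nitrogen has a nitro group on its other neighbour. C7 carries one hydrogen, and C9 carries two.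

What makes up the new ring? In the product it holds the nitrogen, its methylene carbon, C7, C3 and the ring carbon bearing the nitrogen.

How close do C7 and C3 come at the saddle point, and how does C9-C7 look there? The optimised structure has C7-C3 measuring 2.32 Å in the transition structure, and beside it C9-C7 measuring 1.34 Å at the saddle point.

What do the two sides of the step show? The computation returns C9-C7 of length 1.33 Å at the path's reactant end. The other side has a C9-C7 separation of 1.48 Å at the product end of the path and C7-C3 measuring 1.52 Å at the product end.

Now the energies: counting starts at the path's first minimum, with gas-phase free energy (Grimme's treatment of low modes, at 298 K and 1 atm). The source of structures and energies is a neural network potential, OrbMol v2.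

How large is the barrier? The computation shows a barrier of 2.6 kcal/mol. The path was traced from a single initial conformer.

And where does the step finish? It comes out with a reaction energy of -32.9 kcal/mol between the minima at either end. The potential mimics ωB97M-V with def2-TZVPD.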